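You get today exactly what the forecaster got: the structures, the bonds that change, the level, the medium and the question. You do not get a single number from the calculation, and neither did it. Here is the reaction as it stood on the forecaster's desk: `N#Cc1cccc([CH2:1][OH:5])c1.CC(C)[CH:9]=[O:4]>>N#Cc1cccc([CH:1]=[O:5])c1.CC(C)[CH2:9][OH:4]`.

The step drawn here, read from left to right, is an uncatalysed transfer of two hydrogens from an alcohol to a carbonyl group.

Partner A is `N#Cc1cccc([CH2:1][OH:5])c1`, which bears C1, H5, O5 and H1, and partner B is `CC(C)[CH:9]=[O:4]`, which bears O4 and C9.

Read the structures with me. C1 carries the benzene ring with its cyano group, and it also carries O5 and H1. O5 carries H5. In partner B, C9 is the carbonyl carbon, double-bonded to O4, and it bears an isopropyl group. What has to change? H1 leaves C1 for C9, and H5 leaves O5 for O4. Two bonds form and two break. C1-O5 rises to a double bond, and C9-O4 drops to a single bond.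

So what can you say about the cost with nothing but these drawings? The forecaster reasoned that this transfer should be demanding with no metal or Lewis acid present. It reasoned that moving H1 between two carbons in a bent ring should cost a lot. It guessed a figure for the barrier on those grounds of its own.

And where on the path should the transition state sit? The forecaster argued that the substituents would pull in opposite directions. It expected the benzene ring to help H1 leave, and it expected the cyano group to cancel part of that help. It reasoned that the isopropyl group would make C9 a slightly poorer acceptor. The forecaster expected the overall change to be close to thermoneutral, so the transition state should sit near the middle of the path.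

What about the bonds that break? The forecaster expected H1-C1 to be stretched past its normal length yet unbroken, with H1 shared about equally with C9. It expected O5-H5 to be elongated too, and it guessed a length for each of the two.

Now open the calculation. It locates a transition state with a single imaginary frequency of 1504i cm-1. How high does that point stand? Unless something else is named, an energy here is an electronic energy at ωB97M-V/def2-TZVP on geometries from B3LYP-D3(BJ)/def2-SVP in the gas phase, and a barrier is counted from the separated molecules. A figure to hold in mind is a barrier in electronic energy above the separated molecules at B3LYP-D3(BJ)/def2-SVP in the gas phase that comes to 16.9 kcal/mol. Next comes a barrier in electronic energy above the separated molecules at ωB97M-V/def2-TZVP//B3LYP-D3(BJ)/def2-SVP in the gas phase that comes to 25.8 kcal/mol. The blind forecast of 40.0 kcal/mol for the barrier in electronic energy above the separated molecules at ωB97M-V/def2-TZVP//B3LYP-D3(BJ)/def2-SVP in the gas phase lies 14.2 kcal/mol over the calculated value.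

What about the two ends of the reaction? Between them lies a -1.2 kcal/mol reaction energy in electronic energy between the separate, relaxed molecules of the two sides at ωB97M-V/def2-TZVP//B3LYP-D3(BJ)/def2-SVP in the gas phase.

Where does the energy of the climb go? The electronic distortion energy of partner A at B3LYP-D3(BJ)/def2-SVP in the gas phase, 45.1 kcal/mol, is larger than that of partner B, 15.7 kcal/mol. Set beside those costs, you have an electronic interaction energy of -44.0 kcal/mol between the two distorted partners at the transition state at B3LYP-D3(BJ)/def2-SVP in the gas phase.

Now the geometry, beginning with the carbon that gives up H1. Along the path you meet H1-C1 at 1.11 Å at the reactant end of the path, and then H1-C1 at 1.35 Å at the transition state. The forecast of 1.38 Å for H1-C1 is 0.03 Å longer than the calculated value and counts as a hit.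

Turn to the hydroxyl group of partner A. There you meet O5-H5 at 0.97 Å at the reactant end of the path, and then O5-H5 at 1.18 Å at the transition state. The forecast of 1.20 Å for O5-H5 is 0.02 Å longer than the calculated value and counts as a hit.

And the two bonds that are forming? The saddle point shows H1-C9 at 1.35 Å and H5-O4 at 1.20 Å. They finish as H1-C9 at 1.11 Å at the product end of the path and H5-O4 at 0.97 Å. In the imaginary mode, look at the two oxygen ends: of the stretching of the four forming and breaking bonds in the imaginary mode, H5-O4 makes up 29%, and of the stretching of the four forming and breaking bonds in the imaginary mode, O5-H5 makes up 28%.

Lengths are one view of the saddle point, and electrons are another. Charges are IAO charges and bond orders are Wiberg bond orders in the IAO basis, at B3LYP-D3(BJ)/def2-SVP. Which way does charge flow? Partner A has given up 0.19 e of charge at the transition state, and partner B has taken up 0.19 e of charge at the transition state. The gap from the HOMO of partner A to the LUMO of partner B at B3LYP-D3(BJ)/def2-SVP, 6.6 eV, is larger than the gap from the HOMO of partner B to the LUMO of partner A at B3LYP-D3(BJ)/def2-SVP, 5.2 eV.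

You can follow this atom by atom. Compare a charge of 0.29 e on C9 at the reactant end of the path with a charge of 0.14 e on C9 at the transition state. On the receiving oxygen, compare a charge of -0.38 e on O4 at the reactant end of the path with a charge of -0.47 e on O4 at the transition state. On the giving side, compare a charge of -0.03 e on C1 at the reactant end of the path with a charge of 0.13 e on C1 at the transition state.

Now count the bonds themselves. The bond order of H1-C1 at the transition state, 0.47, and that of O5-H5, 0.45, are about the same. The bond order of H1-C9 at the transition state, 0.45, and that of H5-O4, 0.43, are about the same. What of the two carbon-oxygen bonds? The calculation has C1-O5 with a bond order of 1.29 at the transition state and C9-O4 with a bond order of 1.32.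

How does the path run as a whole? Along the path the bonds change in one stage, and along the path H1-C1 and O5-H5 change together.

How far have the bonds come at the saddle point? H1-C1 has covered 50% of the way to its product bond order at the transition state, and O5-H5 has covered 46% of the way to its product bond order. On the forming side, H1-C9 has covered 48% of the way to its product bond order, and H5-O4 has covered 47% of the way to its product bond order. On average the four forming and breaking bonds stand at 48% of their change in bond order.

So where on the path does that put the transition state? The blind forecast that the transition state would be central holds: this is a central transition state.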